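Two new bonds have to be made in `Clc1ccccc1[N:5]=[N+:9]=[N-:4].C[C:3](C)=[CH:6]CC#N>>C[C:3]1(C)[N:4]=[N:9][N:5](c2ccccc2Cl)[C@@H:6]1CC#N`: N5-C6 and N4-C3. No bond is drawn as broken outright. N5 is the azide nitrogen that carries the chlorophenyl ring, N4 is the terminal nitrogen with the formal negative charge, and N9 stands between them with the formal positive charge. On the other partner, C3 bears two methyl groups, and C6 bears one hydrogen and the methylene group attached to the cyano group. In the drawn product, N5-N9 drops to a single bond, C6-C3 drops to a single bond, and C3, N4, N9, N5 and C6 make up a ring of five atoms.

As drawn, from left to right, this step is a 1,3-dipolar cycloaddition of an azide to an alkene.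

At the transition state the reacting atoms also form a ring of five atoms. How high does this saddle point lie? From which starting point is its height counted, and how far does the number move with the level of theory on unchanged geometries? Where does the path end?

The setting, unless another is named: electronic energy, ωB97M-V/def2-TZVP//B3LYP-D3(BJ)/def2-SVP, the gas phase, with a barrier measured from the separated molecules. In the calculation, the saddle point carries a barrier that comes to 18.8 kcal/mol in electronic energy above the separated molecules at ωB97M-V/def2-TZVP//B3LYP-D3(BJ)/def2-SVP in the gas phase. A second zero is available on the path itself: the two partners meet in a complex, the minimum at the reactant end. Counted from that complex, the same saddle point has a barrier that comes to 26.4 kcal/mol in electronic energy above the complex of the two partners at ωB97M-V/def2-TZVP//B3LYP-D3(BJ)/def2-SVP in the gas phase. Counted from the complex of the two partners the barrier in electronic energy at B3LYP-D3(BJ)/def2-SVP in the gas phase is 9.9 kcal/mol higher than counted from the separated molecules. Keep basis-set superposition in mind: with a double-zeta basis, partners that sit close use each other's basis functions, so the complex and the saddle point both come out a few kcal/mol too low relative to the separated molecules.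

A separate question is the level of theory. What do other functionals and basis sets give for this saddle point when the geometries stay as they are? On the geometries optimised at B3LYP-D3(BJ)/def2-SVP, the saddle point's and those of the minima on both sides, the barrier in electronic energy above the separated molecules in the gas phase comes to 12.5 kcal/mol at B3LYP-D3(BJ)/def2-SVP, 11.3 kcal/mol at B3LYP-D3(BJ)/6-31G(d), 16.8 kcal/mol at PBE0-D3(BJ)/def2-TZVP, 18.3 kcal/mol at ωB97X-D/6-311+G(d,p) and 18.8 kcal/mol at ωB97M-V/def2-TZVP. Three of these values can also be stated as shifts, one at a time. For the first, going from B3LYP-D3(BJ)/def2-SVP to B3LYP-D3(BJ)/6-31G(d)//B3LYP-D3(BJ)/def2-SVP, in electronic energy in the gas phase, lowers the barrier, counted from the separated molecules, by 1.2 kcal/mol. For the second, going from B3LYP-D3(BJ)/def2-SVP to PBE0-D3(BJ)/def2-TZVP//B3LYP-D3(BJ)/def2-SVP, in electronic energy in the gas phase, raises the barrier, counted from the separated molecules, by 4.3 kcal/mol. For the third, going from B3LYP-D3(BJ)/def2-SVP to ωB97X-D/6-311+G(d,p)//B3LYP-D3(BJ)/def2-SVP, in electronic energy in the gas phase, raises the barrier, counted from the separated molecules, by 5.8 kcal/mol.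

The path ends at `C[C:3]1(C)[N:4]=[N:9][N:5](c2ccccc2Cl)[C@@H:6]1CC#N`, with N5-C6 and N4-C3 in place. The geometry's own level yields a reaction energy that comes to -15.7 kcal/mol in electronic energy between the minima at the two ends of the path at B3LYP-D3(BJ)/def2-SVP in the gas phase. The setting named above gives a reaction energy that comes to -22.2 kcal/mol in electronic energy between the minima at the two ends of the path at ωB97M-V/def2-TZVP//B3LYP-D3(BJ)/def2-SVP in the gas phase.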